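In `F[C:8](=[CH:4]/[CH3:2])/[CH:6]=[CH:9]/c1ccccc1>>F/[C:8]([CH:4]=[CH2:2])=[CH:6]/[CH2:9]c1ccccc1`, the carbon chain runs C2, C4, C8, C6, C9. C2 is the methyl carbon at one end, and it carries H2. C9 stands at the other end and bears the phenyl group. The fluorine sits on C8, the middle carbon of the chain. C4 and C6, the atoms next to the two ends, each carry one hydrogen. On the left, C4 and C8 share a double bond, and so do C6 and C9.

What has to change on the way to the right-hand structure? H2-C2 breaks and H2-C9 forms. C2-C4 rises to a double bond and C8-C6 rises to a double bond, while C4-C8 drops to a single bond and C6-C9 drops to a single bond. C9 now carries two hydrogens and the phenyl group, and the fluorine stays on C8. The step drawn here, read from left to right, is a [1,5]-sigmatropic hydrogen shift.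

Where do the structures behind the energies come from? The saddle point and the minima on both sides were optimised at B3LYP-D3(BJ)/def2-SVP, and each other level here is a single point on those structures.

What does a change of level do to the barrier? For the energies of this text, unless something else is named, barriers are counted from the reactant at its lowest located minimum and given in electronic energy, in the gas phase, at B3LYP-D3(BJ)/def2-SVP. Take the single point with the other basis set: set against B3LYP-D3(BJ)/def2-SVP, B3LYP/6-31G(d)//B3LYP-D3(BJ)/def2-SVP raises the barrier, counted from the reactant at its lowest located minimum, by 3.1 kcal/mol (this shift includes the effect of dropping the dispersion correction); both barriers are in electronic energy in the gas phase. The next level is B3LYP/def2-SVP, the name of the geometry's level with the dispersion term struck out; at B3LYP-D3(BJ)/def2-SVP, in electronic energy, the D3(BJ) dispersion term lowers the barrier, counted from the reactant at its lowest located minimum, by 1.7 kcal/mol.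

How high does the barrier stand at each level? One set of structures, the saddle point and the minima on both sides as optimised at B3LYP-D3(BJ)/def2-SVP, gives a barrier in electronic energy above the reactant at its lowest located minimum in the gas phase of 39.5 kcal/mol at B3LYP-D3(BJ)/def2-SVP, 42.6 kcal/mol at B3LYP/6-31G(d) and 41.2 kcal/mol at B3LYP/def2-SVP.

And what separates the two ends of the step? With the former H2 on C9, the calculation arrives at a reaction energy of 7.6 kcal/mol in electronic energy between the reactant and the product, each at its lowest located minimum at B3LYP-D3(BJ)/def2-SVP in the gas phase. The single point with the other basis set comes to a reaction energy of 8.7 kcal/mol in electronic energy between the reactant and the product, each at its lowest located minimum at B3LYP/6-31G(d)//B3LYP-D3(BJ)/def2-SVP in the gas phase. The remaining level gives a reaction energy of 8.4 kcal/mol in electronic energy between the reactant and the product, each at its lowest located minimum at B3LYP/def2-SVP//B3LYP-D3(BJ)/def2-SVP in the gas phase.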